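The forecaster had the two drawn structures, the list of bonds that change, and the method to be used; it had no energy, no distance and no bond order from the calculation. What the drawings show is quickly told. The starting material `CC(C)(O[CH2:9]O)[CH:1]=[O:4]` carries an aldehyde group on a quaternary carbon with two methyl groups. The same carbon bears an ether oxygen that leads on to C9. C9 holds a hydroxyl group and the hydrogen H9. In the product `CC1(C)O[CH:9](O)[CH:1]1[OH:4]` the bond C9-C1 forms and a ring closes from the quaternary carbon, the ether oxygen, C9 and C1. The bond C9-H9 breaks, the bond O4-H9 forms, and C1-O4 drops to a single bond. All of this happens in the same step.

The forecaster reasoned that the reacting atoms would have to meet in a tight four-centre arrangement. It reasoned that the hydrogen would have to travel along a bent path with poor overlap, so it expected such a shift to be costly. The forecaster argued that the two oxygens on C9 should help that carbon to let H9 go, and that the carbonyl carbon should take up the new carbon-carbon bond readily. The forecaster thought this push and pull would take something off the cost. For the geometry it expected the new carbon-carbon bond to be well on its way at the saddle point, with the hydrogen roughly midway between C9 and O4. The forecaster concluded that the transition state should be labelled central.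

Now to the optimised saddle point, beginning with its geometry. It is a ring of four reacting atoms, C9, H9, O4 and C1, with a single imaginary frequency of 1916i cm-1. The ring-closing contact appears as C9-C1 at 1.94 Å at the transition state, against C9-C1 at 1.55 Å at the product end of the path. On that distance, the blind forecast of 2.05 Å for C9-C1 at the transition state is 0.11 Å longer than the calculated value and counts as a hit. The bond that gives up the hydrogen starts with C9-H9 at 1.12 Å at the reactant end of the path, and the saddle point has C9-H9 at 1.62 Å at the transition state. The forecast of 1.38 Å for C9-H9 is 0.24 Å shorter than the calculated value. On the receiving side the structure shows O4-H9 at 1.34 Å.

How far has each bond come by then? A word on definitions: bond orders are Wiberg bond orders in the IAO basis and charges are IAO charges, at B3LYP-D3(BJ)/def2-SVP. By that measure C9-H9 has covered 84% of the way to its product bond order at the transition state, while C9-C1 has covered 46% of the way to its product bond order. For the new bond to oxygen, O4-H9 has covered 27% of the way to its product bond order. Averaged over them, the three forming and breaking bonds have made 53% of their change in bond order on average. As to where the saddle point lies along the path, the blind forecast that the transition state would be central holds: the saddle point is central.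

The hydrogen in flight can be followed through its charge as well: the calculation has H9 with a charge of 0.08 e at the reactant end of the path and H9 with a charge of 0.38 e at the transition state. Its receiving oxygen appears as O4 with a charge of -0.37 e at the reactant end of the path and O4 with a charge of -0.61 e at the transition state.

What remains is the price of the step. The convention comes beforehand: unless something else is named, an energy here is an electronic energy at M06-2X/def2-TZVP on geometries from B3LYP-D3(BJ)/def2-SVP in the gas phase, and a barrier is counted from the minimum at the reactant end of the path. The two ends of the path are separated by a 1.3 kcal/mol reaction energy in electronic energy between the minima at the two ends of the path at M06-2X/def2-TZVP//B3LYP-D3(BJ)/def2-SVP in the gas phase. Two other methods were tried on the same structures, giving an 81.9 kcal/mol barrier in electronic energy above the minimum at the reactant end of the path at B3LYP-D3(BJ)/def2-SVP in the gas phase and an 83.0 kcal/mol barrier in electronic energy above the minimum at the reactant end of the path at ωB97M-V/def2-TZVP//B3LYP-D3(BJ)/def2-SVP in the gas phase. The climb to the four-membered saddle point comes out as an 84.4 kcal/mol barrier in electronic energy above the minimum at the reactant end of the path at M06-2X/def2-TZVP//B3LYP-D3(BJ)/def2-SVP in the gas phase. Set against this number, the blind forecast of 50.0 kcal/mol for the barrier in electronic energy above the minimum at the reactant end of the path at M06-2X/def2-TZVP//B3LYP-D3(BJ)/def2-SVP in the gas phase lies 34.4 kcal/mol under the calculated value.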